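Start with the groups on this step's reacting atoms in `C/[N:3]=[CH:2]\[C:7](O)=[CH:1]\N>>C[N:3]1[CH:2]=[C:7](O)[CH:1]1N`: N3 carries a methyl group, C2 carries one hydrogen, C7 carries a hydroxyl group, and C1 carries an amino group and one hydrogen. The steps of its class are taken from two public data sets and computed anew: those in which the same pattern of bonds between the same elements forms, breaks and changes in order. Read along the backbone, the reactant is an open chain of four atoms, N3, C2, C7 and C1, with a double bond at each end and a single bond in the middle. The nitrogen end of that chain is an imine with the methyl group on its nitrogen. The carbon-carbon double bond has the hydroxyl group on one of its carbons and the amino group on the other, so it is an enol and an enamine at once. The reactant has no ring, and N3 and C1, the two ends of the chain, are unbonded in it. The molecule is neutral as drawn, with no formal charge on any atom, and the product is an isomer of it. In this step the two chain ends join: C1-N3 forms. C7-C1 drops to a single bond. C2-N3 drops to a single bond. C7-C2 rises to a double bond. No hydrogen changes place, and the methyl, hydroxyl and amino groups stay on the atoms that carried them. What is new in the product is a four-membered ring of N3, C2, C7 and C1, with its one double bond between C7 and C2. N3 now bears three single bonds, to the methyl group, C2 and C1, and C1 is a saturated ring carbon bearing the amino group and its hydrogen, while C7 bears the hydroxyl group on the ring double bond. Electronic energies in the gas phase, barriers from the minimum at the reactant end of the path; both levels on geometries from B3LYP-D3(BJ)/def2-SVP. From M06-2X/def2-TZVP to ωB97M-V/def2-TZVP this step's barrier goes from 47.8 kcal/mol to 46.2 kcal/mol: by -1.6 kcal/mol. The class's own record, 261 steps computed alike: a median move of -1.6 kcal/mol, eight of ten from -2.2 kcal/mol to -1.2 kcal/mol: this step lies inside that span. The barrier at M06-2X/def2-TZVP with the class's median added came within 0.6 kcal/mol of the barrier at ωB97M-V/def2-TZVP in eight of ten or more of these steps: allow for as much on a next step of the class. For this step too the sum came within the allowance: 46.2 kcal/mol, 0.0 kcal/mol from its barrier at ωB97M-V/def2-TZVP; with nothing added the two barriers lie 1.6 kcal/mol apart; this step is itself among the 261 steps counted.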